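I look at the drawn molecules. In `N#CC[N:1]=[N+:7]=[N-:6]` the chain ends in three nitrogens. N1 carries a methylene group, and that methylene carries the cyano group. N6 is the bare end, and N7 stands between them. In `c1coc([C:2]#[CH:5])c1` the triple bond joins C2 and C5. C2 carries the furan ring. C5 carries only its hydrogen. That is my inventory of the reacting atoms.

Now the fork. Each end of the azide can meet either end of the alkyne, and I see two ways to pair them. Here is one pairing as drawn: `N#CC[N:1]=[N+:7]=[N-:6].c1coc([C:2]#[CH:5])c1>>N#CC[n:1]1[n:7][n:6][cH:5][c:2]1-c1ccco1`. I call it by its name, the substituted carbon at substituted nitrogen path. N1-C2 forms and N6-C5 forms, and the product is `N#CC[n:1]1[n:7][n:6][cH:5][c:2]1-c1ccco1`. The other pairing is the substituted carbon at terminal nitrogen path. N1-C5 forms and N6-C2 forms, and the product is `N#CC[n:1]1[cH:5][c:2](-c2ccco2)[n:6][n:7]1`. Two bonds form on each path, and each product holds a new ring of five atoms. In one product the carbon bearing the furan ring is joined to N1. In the other it is joined to N6.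

What would one expect from these structures alone? The forecaster reasoned that N1 would act as the nucleophilic end of the azide and N6 as the electrophilic end. It reasoned that the cyano group would withdraw density and make N6 a better electrophile. The forecaster argued that the furan ring on C2 would push density onto C5. C5 should then be the more nucleophilic alkyne carbon. The best matched pair should be C5 with N6, and that pair would belong to the substituted carbon at substituted nitrogen path. The forecaster thought that the furan ring beside the group on N1 would carry a cost on that path, and that the cost would stay mild. The forecaster judged that the electronic matching would outweigh it. The forecaster expected that the substituted carbon at substituted nitrogen path would have the lower barrier, by a narrow gap.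

Now the energies. Here the level is ωB97M-V/def2-TZVP//B3LYP-D3(BJ)/def2-SVP in the gas phase, energies are told in electronic energy and a barrier is measured from the separated molecules, save where something else is named. The blind forecast that the substituted carbon at substituted nitrogen path would have the lower barrier holds: the barrier in electronic energy above the separated molecules at ωB97M-V/def2-TZVP//B3LYP-D3(BJ)/def2-SVP in the gas phase on the substituted carbon at terminal nitrogen path, 18.7 kcal/mol, is higher than that on the substituted carbon at substituted nitrogen path, 17.1 kcal/mol. On the size of the gap, the blind forecast of 1.2 kcal/mol for the gap by which the substituted carbon at substituted nitrogen path would lie below the other, both barriers taken in electronic energy above the separated molecules at ωB97M-V/def2-TZVP//B3LYP-D3(BJ)/def2-SVP in the gas phase, came out 0.4 kcal/mol too small, which counts as a hit.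

I write down the standing of the two paths. The substituted carbon at substituted nitrogen path is favoured over the substituted carbon at terminal nitrogen path, of the paths computed. In the calculation, the barrier in electronic energy above the separated molecules at ωB97M-V/def2-TZVP//B3LYP-D3(BJ)/def2-SVP in the gas phase of the substituted carbon at terminal nitrogen path lies 1.6 kcal/mol above that of the substituted carbon at substituted nitrogen path.

Next I go to the saddle points themselves. By bond order is meant the Wiberg bond order in the IAO basis, by charge the IAO charge, at B3LYP-D3(BJ)/def2-SVP. How far have the new bonds come on each path? N1-C2 stands at 20% of its change in bond order at the transition state of the substituted carbon at substituted nitrogen path, and N6-C5 stands at 24% of its change in bond order. At the transition state of the substituted carbon at substituted nitrogen path, N6-C5 and N1-C2 are about equally far along. I put the same question to the other path. N1-C5 stands at 22% of its change in bond order at the transition state of the substituted carbon at terminal nitrogen path, and N6-C2 stands at 20% of its change in bond order. At the transition state of the substituted carbon at terminal nitrogen path, N1-C5 and N6-C2 are about equally far along. Where does that put the saddle points along the paths? The transition state is early in both paths.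

Now the charges, nitrogens to begin with. The two paths are about the same in the charge on N1 and the charge on N6, all at the transition state. That leaves the alkyne carbons. The calculation places -0.02 e on C2 at the transition state of the substituted carbon at substituted nitrogen path and -0.20 e on C5. Its rival carries -0.18 e on C5 at the transition state of the substituted carbon at terminal nitrogen path and -0.06 e on C2.

The products come next. The reaction energy in electronic energy between the separate, relaxed molecules of the two sides at ωB97M-V/def2-TZVP//B3LYP-D3(BJ)/def2-SVP in the gas phase on the substituted carbon at substituted nitrogen path, -74.7 kcal/mol, and that on the substituted carbon at terminal nitrogen path, -75.3 kcal/mol, are about the same.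

Last, I turn to the barriers once again. The barrier in electronic energy above the separated molecules at B3LYP-D3(BJ)/def2-SVP in the gas phase on the substituted carbon at substituted nitrogen path, 10.6 kcal/mol, is lower than that on the substituted carbon at terminal nitrogen path, 12.9 kcal/mol.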